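`C=[C:5]1C[CH:8]1[CH:4]=[CH2:3].[H][H]`

C5 and C8 are neighbours in a three-membered carbon ring, and a third, unlabelled methylene carbon closes that ring. C5 carries an exocyclic methylene group. C8 carries a vinyl group, whose carbons are C4 and C3, with C3 at the terminal end. C4 is bonded to C8, so the double bond C3-C4 stands next to the ring bond C8-C5. The hydrocarbon is `C=[C:5]1C[CH:8]1[CH:4]=[CH2:3]`, and its partner is dihydrogen, `[H][H]`, with the atoms Ha and Hb. The reaction as drawn is `C=[C:5]1C[CH:8]1[CH:4]=[CH2:3].[H][H]>>C=[CH:5]C/[CH:8]=[CH:4]\[CH3:3]`.

Which bonds must change? C5-Ha and C3-Hb form. Ha-Hb breaks. C8-C5 breaks too, and the three-membered ring is gone. C3-C4 drops to a single bond and C8-C4 rises to a double bond. In the product, `C=[CH:5]C/[CH:8]=[CH:4]\[CH3:3]`, C3 has become a methyl carbon, C5 carries Ha as the inner carbon of a vinyl end, and the former ring methylene stands between C5 and C8. The reacting atoms Ha, Hb, C3, C4, C8 and C5 form a ring of six atoms at the transition state.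

What should such a step cost, and how should it run? The forecaster reasoned that Ha-Hb would have to be stretched considerably before either carbon could bond to a hydrogen. That stretching was expected to carry the cost of the barrier. The forecaster expected the transfer to C3 to lead. It reasoned that a hydrogen arriving at C3 should build positive character at C4 where the ring should stabilise it. C8-C5 was expected to break only once C5 began to receive Ha. C3-Hb was thus expected to form ahead of the complete rupture of Ha-Hb.

Where should the saddle point lie, and what shape should the path have? The forecaster reasoned that a path this steeply downhill should place the saddle point before the midpoint in bond lengths. The stretched hydrogen molecule should still keep it from being truly early, so the forecaster judged it central. The forecaster pictured a path in two stages through one saddle, with C3-Hb and a stretched hydrogen molecule in the first stage and ring opening with C5-Ha in the second.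

What does the climb look like in the calculation? Unless something else is named, an energy here is an electronic energy at B3LYP-D3(BJ)/def2-SVP in the gas phase, and a barrier is counted from the complex of the two partners. The bond orders are of Wiberg's kind, in the IAO basis and the charges are IAO charges. Four bonds are worth following by length and bond order: C5-Ha, C3-Hb, Ha-Hb and C8-C5. 27% into the stretch of the path in which the bonds change, the electronic energy at B3LYP-D3(BJ)/def2-SVP in the gas phase stands at 34.1 kcal/mol above the complex of the two partners; C5-Ha is 1.66 Å long (bond order 0.18), C3-Hb is 1.87 Å long (0.10), Ha-Hb is 0.80 Å long (0.78), C8-C5 is 1.64 Å long (0.82). The forecast that the transfer to C3 would lead does not hold: C5-Ha is ahead of C3-Hb.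

Where does the transition state lie, and how high is it? The transition state comes at 43% of the stretch of the path in which the bonds change. The calculation gives a barrier in electronic energy above the complex of the two partners at B3LYP-D3(BJ)/def2-SVP in the gas phase that comes to 39.4 kcal/mol and, beside it, a barrier in electronic energy above the complex of the two partners at ωB97M-V/def2-TZVP//B3LYP-D3(BJ)/def2-SVP in the gas phase that comes to 47.7 kcal/mol. The blind forecast of 40.0 kcal/mol for the barrier in electronic energy above the complex of the two partners at B3LYP-D3(BJ)/def2-SVP in the gas phase came out 0.6 kcal/mol too high, which counts as a hit. Concerning its place on the path, the blind forecast that the transition state would be central does not hold: judged by how far the bond changes have come, the transition state is early. Ha-Hb is further along than C8-C5 at the transition state.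

How do the bond changes run along the path? The blind forecast that the path would run in two stages does not hold: along the path the bonds change in one stage. The midpoint of each change can be placed on the same stretch. C3-Hb is half changed at 50% of the stretch of the path in which the bonds change, and Ha-Hb is half changed at 44% of that stretch. C5-Ha is half changed at 47% of that stretch, and C8-C5 is half changed at 56% of that stretch. On the sequence, the blind forecast that C3-Hb would change before Ha-Hb along the path has the numbers leaning against it: they put Ha-Hb ahead, though not by enough on every measure for a firm call.

What stands beyond the saddle point? The same four bonds are the ones to look at.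

49% into the stretch of the path in which the bonds change, the electronic energy at B3LYP-D3(BJ)/def2-SVP in the gas phase stands at 37.5 kcal/mol above the complex of the two partners; C5-Ha is 1.39 Å long (bond order 0.52), C3-Hb is 1.56 Å long (0.44), Ha-Hb is 1.02 Å long (0.38), C8-C5 is 1.72 Å long (0.58). At 49% of that stretch the path is not yet at its end: the energy there lies 89.4 kcal/mol above the minimum at the product end of the path. The whole step has a -51.9 kcal/mol reaction energy in electronic energy between the minima at the two ends of the path at B3LYP-D3(BJ)/def2-SVP in the gas phase.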